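Which bonds have to be made and broken, and between which labelled atoms, when `COC(=O)O[C:2]1=[CH:8][C@H:1](c2ccccc2)[O:9][C:3](=O)[CH2:5]1>>COC(=O)O[C:2](/[CH:8]=[CH:1]\c1ccccc1)=[CH2:5].O=[C:3]=[O:9]` is read from left to right?

The step drawn here, read from left to right, is a retro-hetero-Diels-Alder loss of carbon dioxide from a 3,6-dihydro-2-pyranone to a diene.

Two single bonds break: C5-C3 and C1-O9. C5-C2 rises to a double bond, C8-C1 rises to a double bond, and O9-C3 rises to a double bond. C2-C8, the double bond of the ring in the reactant, drops to a single bond.

The reactant holds one six-membered ring with a phenyl substituent, and its ring atoms run C1, C8, C2, C5, C3, O9 and back to C1. C3 is the carbonyl carbon of the ring: it bears a doubly bonded oxygen outside the ring and is joined to the ring oxygen O9 and to C5. C5 is a methylene group between C3 and C2. C2 bears, beyond its ring bonds, the oxygen of a methyl carbonate group. C8 bears one hydrogen. C1 is the stereocentre: it bears a hydrogen and the phenyl group and is joined to O9 and C8.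

Two molecules stand on the right. One is carbon dioxide, made of C3, O9 and the carbonyl oxygen of the ring. The other is an open-chain diene: C5 is now a methylene end, and the new C8-C1 double bond is drawn cis, with the phenyl group and C2 on the same side.

Geometries from B3LYP-D3(BJ)/def2-SVP; on them electronic energies in the gas phase, barriers from the reactant at its lowest located minimum. At B3LYP/def2-SVP this step's barrier is 37.3 kcal/mol, at B3LYP-D3(BJ)/def2-SVP 36.5 kcal/mol: a move by -0.8 kcal/mol. Among the 476 steps of its class computed alike the median move is -1.0 kcal/mol; between -1.7 kcal/mol and -0.1 kcal/mol lie eight of ten: this step lies inside that span. In eight of ten or more of these steps the class's median, added to the barrier at B3LYP/def2-SVP, gave the barrier at B3LYP-D3(BJ)/def2-SVP to within 0.9 kcal/mol: on a next step of the class computed alike allow for that much. On this step itself 37.3 kcal/mol with the median added gives 36.3 kcal/mol, 0.2 kcal/mol from the 36.5 kcal/mol at B3LYP-D3(BJ)/def2-SVP: within that allowance.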